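The forecaster could see the two drawn structures, the list of bonds that change, and the method that was to be applied. It could see no energy, no length and no bond order from the calculation.

What do the structures show? The reactant `CC(N)[N+:5](C)([O-:7])[C:8](C)(C)C` carries a formal positive charge on N5 and a formal negative charge on O7, which are bonded to each other. N5 also bears a methyl group, a carbon with an amino group, and the tert-butyl carbon C8. In the product `CC(N)[N:5](C)[O:7][C:8](C)(C)C` both formal charges are gone and C8 is attached to O7. C8-N5 breaks. C8-O7 forms. The nitrogen-oxygen bond is drawn in both structures.

How did the forecaster picture the passage? The forecaster pictured C8 moving over the retained nitrogen-oxygen bond while partially bonded to both of its ends. It reasoned that the three methyl groups on C8 would stabilise whatever positive or radical character builds up there as the bond to nitrogen stretches. Both partial bonds were therefore expected to be long, with the carbon hovering about evenly between nitrogen and oxygen.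

What did that mean for the energy? The forecaster thought that the tertiary carbon should ease the migration. It also expected the removal of the charge separation to help. Against this, the forecaster argued that a small cyclic arrangement with one stretched bond and one only partial bond would overlap poorly and would cost energy.

Where on the path would the saddle point lie? The forecaster judged that breaking and forming would be about equally advanced. It expected a product more stable than the reactant, and from these two points it guessed a place on the path.

Now the geometry. The breaking bond starts as C8-N5 at 1.59 Å at the reactant end of the path. The optimised saddle point has C8-N5 at 2.02 Å at the transition state. For this bond, the forecast of 2.20 Å for C8-N5 came out 0.18 Å too long.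

The forming bond comes next. The same structure shows C8-O7 at 2.04 Å. The forecast of 2.05 Å for C8-O7 came out 0.01 Å too long, which counts as a hit. Once the migration is complete, the calculation finds C8-O7 at 1.44 Å at the product end of the path.

How high is the climb? A convention is needed here: barriers are counted from the minimum at the reactant end of the path; unless something else is named they are given in electronic energy, in the gas phase, at ωB97M-V/def2-TZVP//B3LYP-D3(BJ)/def2-SVP. The migration has a barrier in electronic energy above the minimum at the reactant end of the path at ωB97M-V/def2-TZVP//B3LYP-D3(BJ)/def2-SVP in the gas phase that comes to 53.1 kcal/mol. On the height of the climb, the blind forecast of 35.0 kcal/mol for the barrier in electronic energy above the minimum at the reactant end of the path at ωB97M-V/def2-TZVP//B3LYP-D3(BJ)/def2-SVP in the gas phase came out 18.1 kcal/mol too low. The change from one minimum to the other is a reaction energy in electronic energy between the minima at the two ends of the path at ωB97M-V/def2-TZVP//B3LYP-D3(BJ)/def2-SVP in the gas phase that comes to -21.6 kcal/mol.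

How far have the two bonds come at the saddle point? In what follows, by bond order is meant the Wiberg bond order in the IAO basis, by charge the IAO charge, at B3LYP-D3(BJ)/def2-SVP. In these terms C8-N5 stands at 57% of its change in bond order at the transition state, and C8-O7 stands at 28% of its change in bond order. By this measure breaking runs ahead of forming, against the forecaster's guess that they would be about equally advanced. On average the two forming and breaking bonds stand at 43% of their change in bond order. Concerning the place of the saddle point on the path, the blind forecast that the transition state would be central holds: this is a central transition state.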